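Look first at what sits on the reacting carbons in `CO/[CH:5]=[CH:3]/[CH:7]=[CH2:8].COC(=O)[C:2]#[C:9]C>>COC(=O)[C:2]1=[C:9](C)[C@@H:5](OC)[CH:3]=[CH:7][CH2:8]1`. One end of the diene, C5, carries a methoxy group, and its other end, C8, is a bare methylene end. On the alkyne, C2 carries the ester group and C9 carries a methyl group. C5-C9 and C8-C2 form, and the product is a six-membered ring. C2-C9 drops to a double bond, C3-C5 and C8-C7 each drop to a single bond, and C7-C3 rises to a double bond.

The step drawn here, read from left to right, is a Diels-Alder reaction with an alkyne as the dienophile.

Turning an acyl group about its bond to the alkyne carbon can give more than one saddle point, and only one of them is given here, so its barrier is not shown to be the lowest; in a check of twelve reactions of ester and ketone alkynes (b3lyp-d3bj with def2-svp, three starts each, one group turned) two or three were found, the next about as high as the lowest on ten.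

The forecaster reasoned that the methoxy group should raise the diene's occupied orbital and that the ester group should lower the alkyne's empty orbital. It reasoned that the best match would join C8 to C9, so joining C5 to C9 should cost extra energy. The forecaster also expected a cost from the methyl group on C9 arriving at the methoxy-bearing C5. A further cost was expected for the diene reaching its s-cis form. On the energy released, the forecaster reasoned that two pi bonds would be exchanged for two new sigma bonds, so the reaction should run strongly downhill. The forecaster thought that lost conjugation at the methoxy group and the substituents on the ring would temper that somewhat.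

Now for the height of the climb. Unless something else is named, an energy here is an electronic energy at ωB97M-V/def2-TZVP on geometries from B3LYP-D3(BJ)/def2-SVP in the gas phase and a barrier is counted from the separated molecules. The step has to get over a 21.9 kcal/mol barrier at ωB97M-V/def2-TZVP//B3LYP-D3(BJ)/def2-SVP in the gas phase, in electronic energy, above the separated molecules. The blind forecast of 26.0 kcal/mol for the barrier in electronic energy above the separated molecules at ωB97M-V/def2-TZVP//B3LYP-D3(BJ)/def2-SVP in the gas phase came out 4.1 kcal/mol too high.

That is one way of quoting the same saddle point, and a chemist planning a reaction will meet others. Zero-point energy comes next, and the step then stands at a 23.1 kcal/mol barrier at ωB97M-V/def2-TZVP//B3LYP-D3(BJ)/def2-SVP in the gas phase, in electronic energy with zero-point energy, above the separated molecules. Going on to enthalpy, the calculation has a 22.4 kcal/mol barrier at ωB97M-V/def2-TZVP//B3LYP-D3(BJ)/def2-SVP in the gas phase, in enthalpy, above the separated molecules.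

The activation term that sets the rate of a step is the climb to the saddle point with heat and entropy both counted in. The plain harmonic treatment gives a 37.0 kcal/mol barrier at ωB97M-V/def2-TZVP//B3LYP-D3(BJ)/def2-SVP in the gas phase, in free energy (harmonic, 1 atm), above the separated molecules. Handling the low modes separately leads to a 37.4 kcal/mol barrier at ωB97M-V/def2-TZVP//B3LYP-D3(BJ)/def2-SVP in the gas phase, in free energy (low modes after Grimme, 1 atm), above the separated molecules. A change of standard state brings a 35.1 kcal/mol barrier at ωB97M-V/def2-TZVP//B3LYP-D3(BJ)/def2-SVP in the gas phase, in free energy (harmonic, 1 M), above the separated molecules. The same change with the low modes handled separately brings a 35.5 kcal/mol barrier at ωB97M-V/def2-TZVP//B3LYP-D3(BJ)/def2-SVP in the gas phase, in free energy (low modes after Grimme, 1 M), above the separated molecules.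

Next, keep the atoms where they are and change only the method. One set of structures, the saddle point and the minima on both sides as optimised at B3LYP-D3(BJ)/def2-SVP, gives a barrier in electronic energy above the separated molecules in the gas phase of 15.8 kcal/mol at B3LYP-D3(BJ)/def2-SVP, 25.4 kcal/mol at B3LYP/6-31G(d), 15.3 kcal/mol at B3LYP-D3(BJ)/6-31G(d), 17.2 kcal/mol at PBE0-D3(BJ)/def2-TZVP and 21.9 kcal/mol at ωB97M-V/def2-TZVP. Taking the geometry's own level as the reference, from B3LYP-D3(BJ)/def2-SVP to B3LYP/6-31G(d)//B3LYP-D3(BJ)/def2-SVP the barrier, counted from the separated molecules, rises by 9.6 kcal/mol; both barriers are in electronic energy in the gas phase. Staying with that reference, from B3LYP-D3(BJ)/def2-SVP to B3LYP-D3(BJ)/6-31G(d)//B3LYP-D3(BJ)/def2-SVP the barrier, counted from the separated molecules, moves by 0.5 kcal/mol: the two values count as about the same; both barriers are in electronic energy in the gas phase. Finally, from B3LYP-D3(BJ)/def2-SVP to PBE0-D3(BJ)/def2-TZVP//B3LYP-D3(BJ)/def2-SVP the barrier, counted from the separated molecules, rises by 1.4 kcal/mol; both barriers are in electronic energy in the gas phase.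

That leaves the far side of the saddle point, where the new ring stands. The path ends with a reaction energy of -55.4 kcal/mol at ωB97M-V/def2-TZVP//B3LYP-D3(BJ)/def2-SVP in the gas phase, in electronic energy, between the minima at the two ends of the path. The geometry's own level has a reaction energy of -54.2 kcal/mol at B3LYP-D3(BJ)/def2-SVP in the gas phase, in electronic energy, between the minima at the two ends of the path. The two sides show a reaction energy of -59.7 kcal/mol at ωB97M-V/def2-TZVP//B3LYP-D3(BJ)/def2-SVP in the gas phase, in electronic energy, between the separate, relaxed molecules of the two sides. The blind forecast of -48.0 kcal/mol for the reaction energy in electronic energy between the separate, relaxed molecules of the two sides at ωB97M-V/def2-TZVP//B3LYP-D3(BJ)/def2-SVP in the gas phase came out 11.7 kcal/mol too high.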